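`C[Se@@:6](=[O:5])[CH2:1][CH2:4]CCl`

As drawn, the selenium atom Se6 carries three groups: a methyl group, the oxygen O5 by a double bond, and the methylene carbon C1. C1 is bonded to a second methylene carbon, C4, and C4 bears a chloromethyl group and two hydrogens, one of them H4. The reaction as drawn is `C[Se@@:6](=[O:5])[CH2:1][CH2:4]CCl>>C[Se:6][OH:5].ClC[CH:4]=[CH2:1]`. As drawn, from left to right, this step is a selenoxide syn elimination.

What are the molecules on each side? The reactant `C[Se@@:6](=[O:5])[CH2:1][CH2:4]CCl` is one neutral molecule, with no formal charge drawn on selenium or oxygen, and Se6 is drawn with a defined configuration. Its chain runs from Se6 through C1 and C4 to the chloromethyl carbon and ends in chlorine. The two products are `C[Se]O`, which holds the selenium, and `C=CCCl`, which holds the chlorine.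

Which bonds break? Two: H4-C4 and C1-Se6. The chloromethyl group stands unchanged on both sides, and so does the methyl group on selenium.

Which bond forms? One: H4-O5. The hydrogen that leaves C4 goes to the oxygen of the same molecule, and the three-carbon chain parts from selenium in the same step.

What is new in the products? C4-C1 rises to a double bond, with C1 now a terminal methylene carbon and C4 bearing one hydrogen and the chloromethyl group. Se6 bears the methyl group and O5 by single bonds, O5 bears the former H4, and the selenium is drawn with no configuration.

On geometries from B3LYP-D3(BJ)/def2-SVP throughout: electronic energies in the gas phase, with barriers from the reactant at its lowest located minimum. +1.9 kcal/mol: by so much this step's barrier moves from B3LYP-D3(BJ)/def2-SVP, 19.1 kcal/mol, to B3LYP-D3(BJ)/def2-TZVP, 21.0 kcal/mol. Eight of ten of the 35 steps of its class computed alike show a move between +1.9 kcal/mol and +3.3 kcal/mol, with a median of +2.8 kcal/mol: this step lies at the lower edge of that span. The barrier at B3LYP-D3(BJ)/def2-SVP with the class's median added came within 0.9 kcal/mol of the barrier at B3LYP-D3(BJ)/def2-TZVP in eight of ten or more of these steps: allow for as much on a next step of the class. For this step too the sum came within the allowance: 21.9 kcal/mol, 0.9 kcal/mol from its barrier at B3LYP-D3(BJ)/def2-TZVP; with nothing added the two barriers lie 1.9 kcal/mol apart; this step is one of the 35 steps counted.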